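Look at the ring of five atoms in which the bonds change at the saddle point of this reaction: `C/[C:1](c1ccc([N+](=O)[O-])cc1)=[S+:7]\[O-:2].FC(F)(F)[C:9]#[CH:6]>>C[C@@:1]1(c2ccc([N+](=O)[O-])cc2)[S:7][O:2][C:9](C(F)(F)F)=[CH:6]1`. Which atoms are they? Three come from the sulfur reactant: C1, S7 and O2, a chain in that order. Two come from the alkyne: C6 and C9.

Now read the left side with me. C1 carries a methyl group and a phenyl ring with a nitro group para to C1, and it is drawn doubly bonded to S7. S7 bears a formal plus charge, O2 bears a formal minus charge, and a single bond joins them. The alkyne has a carbon-carbon triple bond, with a hydrogen on C6 and a trifluoromethyl group on C9.

What has to happen to reach the right side? Look at the two ends of the chain, C1 and O2. You see neither of them bonded to the alkyne on the left, and you see both bonded to it on the right. C1-C6 forms, and O2-C9 forms. So C1 meets the carbon with the hydrogen, and O2 meets the carbon with the trifluoromethyl group. S7 takes no new bond to the alkyne and stays in the middle of the chain. C1-S7 drops to a single bond, and C6-C9 drops to a double bond. S7-O2 is drawn as a single bond on both sides.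

What do you have in the product? C1, S7, O2, C9 and C6 are linked in one ring, and the formal charges of S7 and O2 are gone. C1 now carries four different groups, so it is a stereocentre. How high is the saddle point between these two structures?

Energies are electronic, at B3LYP-D3(BJ)/def2-SVP; the barrier is counted from the complex of the two partners; each number in a solvent rests on single points at the gas-phase geometries and is set against the gas phase; 0.5 kcal/mol or less counts as about the same. The calculation finds a barrier of 17.0 kcal/mol in the gas phase for this step. The conductor-like model raises the barrier by 1.4 kcal/mol in acetonitrile and raises it by 0.7 kcal/mol in toluene. SMD raises the barrier by 0.8 kcal/mol in acetonitrile and raises it by 0.4 kcal/mol in toluene: the second counts as about the same as in the gas phase. Between the conductor-like model and SMD the barrier differs most for acetonitrile: by 0.6 kcal/mol, SMD's being the lower. The charges are IAO charges. The labelled atoms are the carbon C1, the sulfur S7 and the oxygen O2 of the sulfur reactant and the alkyne carbons C6 and C9; at them C1-C6 and O2-C9 form, C1-S7 drops to a single bond, C6-C9 drops to a double bond, and S7-O2 is drawn as a single bond on both sides. Signs aside, the labelled atoms bear 0.37 e less charge at the transition state than at the reactant end of the path. In every 100 steps computed alike whose labelled atoms bear over 0.10 e less charge, signs aside, at the transition state, acetonitrile in the conductor-like model lowers the barrier in 31, raises it in 34 and leaves it about the same in 35: this step belongs to the 34 with the higher barrier; in SMD acetonitrile raises this step's barrier.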